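Let's begin with the frontier orbitals of the two molecules in front of you, and with who is who: partner A is `CS(=O)(=O)[N:8]=[N+:7]=[N-:6]`, which bears N6, N7 and N8, and partner B is `C/[CH:2]=[CH:3]/[N+](=O)[O-]`, which bears C2 and C3. On one side you have the HOMO of partner A at -8.3 eV at B3LYP-D3(BJ)/def2-SVP and the LUMO of partner A at -2.1 eV at B3LYP-D3(BJ)/def2-SVP. On the other you have the HOMO of partner B at -8.0 eV at B3LYP-D3(BJ)/def2-SVP and the LUMO of partner B at -2.4 eV at B3LYP-D3(BJ)/def2-SVP. Which pairing of filled and empty orbital do you take? Set each HOMO against the other molecule's LUMO: the gap from the HOMO of partner A to the LUMO of partner B at B3LYP-D3(BJ)/def2-SVP, 5.8 eV, and the gap from the HOMO of partner B to the LUMO of partner A at B3LYP-D3(BJ)/def2-SVP, 5.9 eV, are about the same. Keep the question of electron flow open, then, and look at the reaction as drawn: `CS(=O)(=O)[N:8]=[N+:7]=[N-:6].C/[CH:2]=[CH:3]/[N+](=O)[O-]>>CS(=O)(=O)[N:8]1[N:7]=[N:6][C@@H:2](C)[C@@H:3]1[N+](=O)[O-]`. As drawn, from left to right, this step is a 1,3-dipolar cycloaddition of an azide to an alkene.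

Now read the drawing. N8 carries the methylsulfonyl group and ends up bonded to C3, which bears the nitro group. N6, the terminal nitrogen, ends up bonded to C2, which bears the methyl group. So two bonds form, N8-C3 and N6-C2, and a ring of five atoms closes through N8, N7, N6, C2 and C3. In the same step, C3-C2 drops to a single bond, and so does N8-N7.

What do you ask next? How long are the new bonds at the saddle point? The optimised structure has lengths of 2.10 Å for N8-C3 and 2.03 Å for N6-C2 at the transition state. Compare the other end of the path, with N8-C3 measuring 1.42 Å at the product end of the path and N6-C2 measuring 1.48 Å.

Lengths are one measure, and bond orders are another, so let me define the term: by bond order is meant the Wiberg bond order in the IAO basis, by charge the IAO charge, at B3LYP-D3(BJ)/def2-SVP. How far has each new bond come? You find N8-C3 with a bond order of 0.35 at the transition state and N6-C2 with a bond order of 0.43. Put as progress, N8-C3 stands at 34% of its change in bond order, and N6-C2 stands at 44% of its change in bond order. And the bonds already present in the partners? Here you read N8-N7 with a bond order of 1.39, C3-C2 with a bond order of 1.43 and N7-N6 with a bond order of 2.10. Where on the path are you, then? The two forming bonds have made 39% of their change in bond order on average, and this is an early transition state.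

Back to the open question: which partner gives electrons? Partner B has given up 0.03 e of charge at the transition state, and partner A has taken up 0.03 e of charge at the transition state.

Now for the energy. Here is the convention: unless the sentence names something else, read every energy as electronic energy with zero-point energy at ωB97M-V/def2-TZVP on geometries from B3LYP-D3(BJ)/def2-SVP in the gas phase and every barrier as measured from the complex of the two partners. How high is the climb? The calculation gives a barrier of 28.0 kcal/mol above the complex of the two partners, in electronic energy with zero-point energy at ωB97M-V/def2-TZVP//B3LYP-D3(BJ)/def2-SVP in the gas phase. What does it cost to bend each partner into shape? The 28.5 kcal/mol of electronic energy to distort partner A, the 9.6 kcal/mol of electronic energy to distort partner B and the electronic interaction energy of -25.6 kcal/mol between them add up to the barrier of 12.5 kcal/mol in electronic energy above the separated molecules at B3LYP-D3(BJ)/def2-SVP in the gas phase. And where does the step end? The path closes with a -21.0 kcal/mol reaction energy between the minima at the two ends of the path, in electronic energy with zero-point energy at ωB97M-V/def2-TZVP//B3LYP-D3(BJ)/def2-SVP in the gas phase.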